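Look at the step on the board, everyone: `Clc1ccc([C:7]#[N+:4][S-:6])cc1.c1cc([C:2]#[CH:1])co1>>Clc1ccc(-[c:7]2[n:4][s:6][cH:1][c:2]2-c2ccoc2)cc1`. On seeing these structures the forecaster thought of a high-energy, short-lived dipole that should react readily. The step drawn here, read from left to right, is a 1,3-dipolar cycloaddition of a nitrile sulfide to an alkyne. Partner A is `[S-:6][N+:4]#[C:7]c1ccc(Cl)cc1`, which bears N4, S6 and C7, and partner B is `[CH:1]#[C:2]c1ccoc1`, which bears C1 and C2.

Now read the drawing with me. C7 carries the chlorophenyl ring, and N4 sits between C7 and S6. C2 carries the furan ring, and C1 is the terminal carbon with its hydrogen. Two bonds must form, C7-C2 and S6-C1. What do you get when both are made? You get a five-membered ring holding one sulfur and one nitrogen next to each other.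

Put yourself in the forecaster's seat, with no calculation to hand. What should the height of the pass be? The forecaster reasoned that the dipole would be eager to react. It reasoned that the chlorophenyl group would keep the dipole electrophilic. The forecaster thought the furyl ring would help as well. The forecaster concluded that the barrier above a loosely bound complex should be low.

And the shape of the transition state? The forecaster reasoned that both ends of C7-C2 would carry good coefficients, which would make that distance the shorter of the two. S6-C1 should stay the longer one, with a large, soft sulfur at one end. The forecaster expected both bonds to be distant from their product values. It concluded that the ring would only be beginning to form, so the transition state should be early.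

Now open the calculation. How does the path go? The path runs in one stage, and its saddle point has a single imaginary frequency of 397i cm-1. Go to that saddle point and take the carbon-carbon contact. The optimised structure has a C7-C2 distance of 2.39 Å at the transition state. The forecast of 2.25 Å for C7-C2 was 0.14 Å too short, which counts as a hit. Now the contact to sulfur, where you read an S6-C1 distance of 2.51 Å. The forecast of 2.65 Å for S6-C1 was 0.14 Å too long, which counts as a hit. Where do these bonds end up? Walk on along the path and you reach a C7-C2 distance of 1.45 Å at the product end of the path and an S6-C1 distance of 1.72 Å.

Fix the vocabulary now: by bond order is meant the Wiberg bond order in the IAO basis, by charge the IAO charge, at B3LYP-D3(BJ)/def2-SVP. How far have the new bonds come at the saddle point? You find a bond order of 0.21 for C7-C2 at the transition state and a bond order of 0.32 for S6-C1. The multiple bonds of the partners stand at a bond order of 2.17 for C7-N4 and a bond order of 2.51 for C2-C1. Alongside these numbers comes a synchronicity of 0.81 at the transition state. As a share of the whole journey, C7-C2 has made 18% of its change in bond order at the transition state, and S6-C1 has made 26% of its change in bond order. The two forming bonds have made 22% of their change in bond order on average. The blind forecast that the transition state would be early holds: the transition state is early.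

Does charge move between the partners on the way up? Partner A has given up 0.09 e of charge at the transition state, and partner B has taken up 0.09 e of charge at the transition state. Sulfur, for one, goes from -0.10 e on S6 at the reactant end of the path to 0.08 e on S6 at the transition state. Now the frontier orbitals, taken in both directions: the gap from the HOMO of partner A to the LUMO of partner B at B3LYP-D3(BJ)/def2-SVP, 5.3 eV, is larger than the gap from the HOMO of partner B to the LUMO of partner A at B3LYP-D3(BJ)/def2-SVP, 4.2 eV.

That leaves the energy, the question you have been waiting for. What follows is enthalpy at ωB97M-V/def2-TZVP on geometries from B3LYP-D3(BJ)/def2-SVP in the gas phase wherever nothing else is named, with each barrier counted from the complex of the two partners. How is the climb built up from the separated molecules? The 15.6 kcal/mol of electronic energy to distort partner A, the 10.2 kcal/mol of electronic energy to distort partner B and the electronic interaction energy of -19.0 kcal/mol between them add up to the barrier of 6.8 kcal/mol in electronic energy above the separated molecules at B3LYP-D3(BJ)/def2-SVP in the gas phase. Over the whole path you get a reaction energy in enthalpy between the minima at the two ends of the path at ωB97M-V/def2-TZVP//B3LYP-D3(BJ)/def2-SVP in the gas phase that comes to -76.5 kcal/mol. And the height of the pass from the complex? The calculation gives a barrier of 17.3 kcal/mol in enthalpy above the complex of the two partners at ωB97M-V/def2-TZVP//B3LYP-D3(BJ)/def2-SVP in the gas phase. The blind forecast of 9.0 kcal/mol for the barrier in enthalpy above the complex of the two partners at ωB97M-V/def2-TZVP//B3LYP-D3(BJ)/def2-SVP in the gas phase was 8.3 kcal/mol too low.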